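Bonds to track in `N#CC[N:1]=[N+:6]=[N-:9].COC[C:2](C)=[CH2:8]>>COC[C@:2]1(C)[N:1](CC#N)[N:6]=[N:9][CH2:8]1`: N1-C2 and N9-C8 are the new ones, and no link between two atoms is gone outright. As drawn, from left to right, this step is a 1,3-dipolar cycloaddition of an azide to an alkene.

On the left stand two molecules. The azide is a chain of three nitrogens, N1, N6 and N9, drawn with a positive charge on N6 and a negative one on N9. N1 carries a cyanomethyl group, a methylene with the cyano group on it. The alkene has its double bond between C2 and C8. C8 is a methylene end with two hydrogens, and C2 carries a methyl group and a methoxymethyl group. On the right stands one neutral molecule built on a five-membered ring, running N1, N6, N9, C8, C2 and back to N1. C2-C8 drops to a single bond, and N1-N6 drops to a single bond. The one double bond of the ring lies between N6 and N9, and the drawing has no formal charges on this side. N1 has three single bonds, to N6, to C2 and to the cyanomethyl carbon. C2 has four different partners, the methyl group, the methoxymethyl group, N1 and C8, and the product is drawn with one defined configuration at that carbon.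

The energies are electronic, in the gas phase; both levels are run on one set of geometries, from B3LYP-D3(BJ)/def2-SVP; a reaction energy is the difference between the separate, relaxed molecules of the two sides. From B3LYP/def2-SVP to B3LYP-D3(BJ)/def2-SVP this step's reaction energy goes from -25.6 kcal/mol to -35.0 kcal/mol; the shift is -9.4 kcal/mol. For this class (636 counted steps), the shift has a median of -7.5 kcal/mol, eight of ten from -9.2 kcal/mol to -6.0 kcal/mol; this step, one of those counted, lies under that span. Given a further step of the class, its reaction energy at B3LYP/def2-SVP less 7.5 kcal/mol stands for the one at B3LYP-D3(BJ)/def2-SVP, with a margin of 1.7 kcal/mol, as far as that span reaches from the median; such a margin covers the move from one level to the other and says nothing of the error left at the second. This step by the rule: -25.6 kcal/mol less 7.5 kcal/mol comes to -33.1 kcal/mol, where B3LYP-D3(BJ)/def2-SVP gives -35.0 kcal/mol, a gap of 1.9 kcal/mol, outside the margin.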